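I begin with what the forecaster had. It saw the structures and the bonds that change, and it knew what was being asked. It saw no number of the calculation. The reaction it saw was this: `O=C1/C(Nc2c1cccc2)=C1/C(=O)N([C@H]2[C@@H]([C@@H](O)[C@H:2]([C@@H:8](O2)CO)[O:6][C:3](=[O:1])C)O)c2c1cccc2>>[C:3]([OH:1])(C)=[O:6].c1cc2c(cc1)N/C(=C1\C(N([C@H]3[C@@H]([C@@H](O)[CH:2]=[C:8](O3)CO)O)c3ccccc13)=O)C2=O`

The drawing shows a loss of acetic acid from an acetate.

I read the drawing myself. The sugar ring has six atoms, five carbons and one oxygen. O6 links C2 of that ring to the acetyl carbon C3. O1 is the carbonyl oxygen on C3. C2 is bonded to C8, and C8 bears H8, a hydroxymethyl group and the ring oxygen. That ring oxygen also joins the carbon that holds a fused ring system through a nitrogen. Two further ring carbons bear hydroxyl groups.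

Now the changes as drawn. O1-H8 forms. O6-C2 breaks, and C8-H8 breaks. C2-C8 becomes a double bond in the ring. On the acetyl side C3-O6 turns into a double bond, and C3-O1 falls to a single bond. So acetic acid leaves, and the ring keeps a double bond.

Next, the forecaster's reasoning. The forecaster pictured O1 reaching across to H8 in one concerted step. It reasoned that the break at O6-C2 would run ahead of the transfer of H8. It reasoned that C2 would then carry partial positive charge. The forecaster thought that a secondary centre should help that charge. It argued that the neighbouring hydroxyl-bearing carbon and the sugar ring should destabilize it and raise the barrier. It expected the ring oxygen and the hydroxymethyl group on C8 to pay back part of that penalty. The forecaster concluded that the barrier should stay somewhat raised on balance. It expected O6-C2 to be strongly stretched at the saddle point. It expected H8 to stand between C8 and O1 and somewhat closer to O1.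

Now I turn to the calculation.

A neural network potential named OrbMol v2 provided both geometries and energies. The potential aims to copy ωB97M-V/def2-TZVPD. Each electronic energy includes a correction from a small network trained on similar steps at the potential's target DFT level.

The zero is the minimum at the start of the path, with gas-phase free energy (1 atm, 298 K, low modes treated after Grimme).

How high is the climb? The calculation gives a 41.1 kcal/mol barrier. A single starting conformer lies behind the barrier.

The blind forecast of 46.0 kcal/mol for the barrier ended up 4.9 kcal/mol too high.

For the whole step I get an energy change of -6.8 kcal/mol, from the first minimum to the last, with the products still together as one complex.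

Now the bonds, one at a time. The Wiberg bond orders come from GFN2-xTB.

I take the bond to the acetate oxygen. The drawing gives it as a plain single bond, and the computation shows O6-C2 measuring 1.46 Å at the reactant end of the path. The optimised structure then shows O6-C2 measuring 2.17 Å in the transition structure.

The guess of 2.15 Å for O6-C2 proved 0.02 Å too short.

The same structure carries an O6-C2 bond order of 0.22.

I move to the hydrogen on the ring. The computed reactant has C8-H8 measuring 1.09 Å at the path's reactant end. Then comes a C8-H8 distance of 1.22 Å at the saddle, and with it a C8-H8 bond order of 0.55.

The acetyl carbon is next. Its two oxygens show a C3-O1 bond order of 1.45 and a C3-O6 bond order of 1.45.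

The ring bond between the two carbons stands at a C2-C8 bond order of 1.30.

One bond remains, the one that forms on the carbonyl oxygen. In acetic acid the computed structure has an O1-H8 distance of 0.98 Å at the path's product end. Beside it stands an O1-H8 bond order of 0.23 at the saddle, together with O1-H8 at 1.52 Å in the transition structure.

The forecast of 1.27 Å for O1-H8 was 0.25 Å too short. The drawing leaves out a hydrogen bond from a hydroxyl hydrogen to O6, present at all three points. A hydrogen bond that is not drawn joins a hydroxyl hydrogen to O1 at the start. Thermal terms come from the potential without the correction.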